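A: The drawing: `[n:2]1c2cccc(-c3[nH]c(nn3)S(=O)(C)=O)c2cc(Br)c1.[Br:4][CH2:8]C=C>>n1nc(S(=O)(=O)C)[nH]c1-c1cccc2[n+:2](cc(cc21)Br)[CH2:8]C=C.[Br-:4]`. The forecaster reasoned that N2 should use its lone pair to attack C8 from the rear and that bromide should leave.

B: Which bonds are at stake, read off the drawing alone?

A: As drawn, the step is a halide displacement at carbon by a pyridine-type nitrogen. N2-C8 forms and C8-Br4 breaks. The two reactants carry no formal charge, whereas the products are a cation with the positive charge on N2 and a bromide anion.

B: What would that mean for the height of the barrier?

A: The forecaster argued that two neutral partners would become an ion pair, and that only the attraction within that pair would pay for separating the charges.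

B: Was anything expected to help?

A: The allyl group should help through overlap of its neighbouring pi system with C8, and bromide was expected to be a good leaving group.

B: And what was expected to work against the step?

A: The forecaster judged the ring nitrogen to be a weakened nucleophile. It reasoned that the ring bromine and the triazole with its methylsulfonyl group would pull electron density away. It also thought that the large ring framework would offset part of that loss. The forecaster concluded with one figure for the barrier.

B: And the geometry of the transition state?

A: The forecaster pictured the carbon-bromine bond as well stretched there. It thought that the allylic centre would keep the forming N2-C8 bond slightly longer than in a methyl case.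

B: Now the calculation. What stands behind its numbers?

A: Energies and structures were obtained with the neural network potential OrbMol v2. Gas-phase electronic energy is meant, counted from the complex of the two partners, where nothing else is named.

B: How high is it, then?

A: The calculation arrives at a barrier of 37.1 kcal/mol. The blind forecast of 23.0 kcal/mol for the barrier ended up 14.1 kcal/mol too low. A single initial conformer underlies the barrier.

B: What do the two changing bonds look like at the transition state?

A: GFN2-xTB yielded both the charges and the Wiberg bond orders. The saddle point shows an N2-C8 bond order of 0.46 at the transition state and a C8-Br4 bond order of 0.34.

B: And the charge on the two partners?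

A: The substrate has given up charge at the saddle point, and the allyl bromide has taken up charge at the saddle point.

B: Now the lengths, with C8-Br4 in the reactant and at the transition state.

A: The reactant has C8-Br4 of length 1.96 Å at the start of the path. The saddle point has C8-Br4 of length 2.60 Å in the transition state. The guess of 2.50 Å for C8-Br4 turned out 0.10 Å too short.

B: And N2-C8?

A: The product has N2-C8 measuring 1.48 Å at the path's end. The saddle point has N2-C8 of length 1.88 Å at the saddle. The guess of 2.05 Å for N2-C8 was 0.17 Å too long. The potential imitates ωB97M-V in def2-TZVPD.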